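`COC[C@H:7](C(=O)OC)[CH2:5][O:9][C:2](C)=[O:3]>>COC[C:7](C(=O)OC)=[CH2:5].C[C:2](=[O:9])[OH:3]`

`CC[C@@H:7](C(=O)OC)[CH2:5][O:9][C:2](C)=[O:3]>>CC[C:7](C(=O)OC)=[CH2:5].C[C:2](=[O:9])[OH:3]`

The pair shown is made of two reactions of a single class: each time, from left to right as drawn, an ester pyrolysis (syn elimination of an acid from a carboxylic or carbonic ester).

The methoxymethyl member and the ethyl member share one layout of named atoms: a single molecule on the left-hand side, two molecules on the right-hand side. On the left of each stands an acetate ester. Its methylene carbon C5 is tied through O9 to the acetyl carbon C2, which carries O3 as its carbonyl oxygen. C5 is bonded to C7, and C7 holds H7, a methyl ester group and the group that varies. On the right of each stand acetic acid, with the former H7 now on O3, and an alkene with C5 as its methylene end and C7 as its substituted end. H7-O3 forms. H7-C7 breaks, and C5-O9 breaks. C7-C5 rises to a double bond, O9-C2 rises to a double bond, and C2-O3 drops to a single bond. The one group changed is the one on C7: a methoxymethyl group in the methoxymethyl member, an ethyl group in the ethyl member. On both sides of each reaction it sits directly on C7, an atom whose bonds change.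

Both reaction energies are defined alike: the difference between the separate, relaxed molecules of the two sides, with the left-hand side subtracted; the reaction energies compared come from the single level B3LYP-D3(BJ)/def2-SVP, for the gas phase; which member has the lower, that is the more negative, reaction energy is said only for differences above 1.0 kcal/mol; neither kind of energy has structures of its own: structures and harmonic frequencies are those of B3LYP-D3(BJ)/def2-SVP; in the free energies the temperature is 298.15 K and each molecule is an ideal gas at 1 atm; two product molecules have more free motion than the one reactant had, and only the free energy counts that gain of entropy.

For the reaction energy in electronic energy the calculation returns 18.8 kcal/mol for the methoxymethyl member and 17.5 kcal/mol for the ethyl member; the two differ by 1.3 kcal/mol, with the ethyl member the lower.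

In free energy, 2.9 kcal/mol is computed as the reaction energy of the methoxymethyl member, 1.0 kcal/mol as that of the ethyl member; the two differ by 1.9 kcal/mol, with the ethyl member the lower.

Run the ethyl member's reaction forwards and the methoxymethyl member's backwards, on paper: the energy of that exchange is the ethyl member's reaction energy less the methoxymethyl member's.

From electronic energy to free energy, -15.9 kcal/mol is the shift of the methoxymethyl member's reaction energy and -16.5 kcal/mol that of the ethyl member's; that takes the difference from -1.3 kcal/mol to -1.9 kcal/mol: a change of 0.6 kcal/mol.

In this class, where 204 pairs of 220 reactions are counted, a pair's difference changes by a median of 0.6 kcal/mol, against 14.7 kcal/mol for a reaction energy alone, both as sizes; in eight pairs out of ten the change is 1.1 kcal/mol or less; 128 pairs can be ranked in electronic energy, and in free energy the ranking is unchanged in 111, reversed in none and lost, as too close, in 17; this pair was itself counted for the class.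

Looking ahead to the next pair of this class, take the difference in free energy to be its value in electronic energy: within 1.1 kcal/mol of that value eight times out of ten; of the 128 ranked pairs the ranking survives in 111; one reaction energy alone shifts by 14.7 kcal/mol in the median, at least double the 0.6 kcal/mol of a difference; the counts compare one setting with the other and give no verdict on the harmonic treatment.

This pair: a change of 0.6 kcal/mol in the difference, within the 1.1 kcal/mol that covers eight pairs in ten; the ethyl member stays the lower member, in electronic energy and in free energy.

How often such an estimate holds was counted on some computed cases of the class; for further cases it may hold less often.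

B3LYP-D3(BJ)/def2-SVP puts the electronic reaction energies too high: on the same geometries ωB97M-V/def2-TZVP gives +16.2 kcal/mol for the methoxymethyl member and +14.1 kcal/mol for the ethyl member. In free energy that makes -2.4 kcal/mol for the ethyl member, which is downhill, not uphill.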